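Trace the reaction `CC[N-:4]/[N+:2](C)=[N:9]/C.C/[CH:7]=[CH:3]\C>>CC[N:4]1[N:2](C)[N:9](C)[C@@H:7](C)[C@H:3]1C` along its path: which bonds change, in what order, and where and how high is the transition state?

Two new bonds have to be made, N9-C7 and N4-C3. Nothing has to be broken outright, yet C7-C3 drops to a single bond and N9-N2 drops to a single bond.

The azimine `CC[N-:4]/[N+:2](C)=[N:9]/C` is a chain of three nitrogens, N4, N2 and N9. N4 carries the ethyl group and the formal negative charge, N2 carries a methyl group and the formal positive charge, and N9 carries a methyl group and is double-bonded to N2. The alkene `C/[CH:7]=[CH:3]\C` has its double bond between C7 and C3, with one methyl group on each carbon. The product `CC[N:4]1[C@H:3](C)[C@H:7](C)[N:9](C)[N:2]1C` holds a five-membered ring of three nitrogens and two carbons. In that ring, N4 is bonded to N2 and C3, N9 is bonded to N2 and C7, and C7 is bonded to C3. Each ring atom keeps its substituent.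

As drawn, from left to right, this step is a 1,3-dipolar cycloaddition of an azimine to an alkene.

Two matters are open: the order in which the new bonds form, and the place and height of the transition state. Two conventions apply from here on. Unless the sentence names something else, read every energy as electronic energy at B3LYP-D3(BJ)/def2-SVP in the gas phase and every barrier as measured from the complex of the two partners. Charges are IAO charges and bond orders are Wiberg bond orders in the IAO basis.

The pairs to watch are N9 with C7 and N4 with C3, the atoms that the new bonds join. 1% of the way along the stretch of the path in which the bonds change, the electronic energy at B3LYP-D3(BJ)/def2-SVP in the gas phase lies 4.3 kcal/mol above the complex of the two partners; N9-C7 measures 2.73 Å (bond order 0.05), N4-C3 measures 2.68 Å (0.05).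

Do N9-C7 and N4-C3 change one after the other, or together? Along the path N4-C3 and N9-C7 change together. Along the path the bonds change in one stage. N9-C7 reaches half of its change at 60% of the stretch of the path in which the bonds change, and N4-C3 reaches half of its change at 59% of that stretch.

The same pairs, N9 with C7 and N4 with C3, come up again further along. 50% of the way along the stretch of the path in which the bonds change, the electronic energy at B3LYP-D3(BJ)/def2-SVP in the gas phase lies 14.0 kcal/mol above the complex of the two partners; N9-C7 measures 2.18 Å (bond order 0.34), N4-C3 measures 2.16 Å (0.35). Note that at 50% of that stretch the path is not yet at its end: the energy there lies 40.8 kcal/mol above the minimum at the product end of the path. The whole step has a reaction energy of -26.8 kcal/mol at B3LYP-D3(BJ)/def2-SVP in the gas phase, in electronic energy, between the minima at the two ends of the path.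

Where does the transition state lie on this stretch? 53% of the stretch of the path in which the bonds change lies before the transition state.

How far have the two forming bonds come at that point, and does one of them stand further on? The two forming bonds have made 40% of their change in bond order at the transition state, on average: by that measure (under 40% early, over 60% late) it is central; where it lies on the way, in per cent of the stretch, is another measure. At the transition state, N4-C3 and N9-C7 are about equally far along.

How high is the transition state? The calculation gives a barrier of 14.1 kcal/mol at B3LYP-D3(BJ)/def2-SVP in the gas phase, in electronic energy, above the complex of the two partners. Beside it stands a barrier of 18.4 kcal/mol at ωB97M-V/def2-TZVP//B3LYP-D3(BJ)/def2-SVP in the gas phase, in electronic energy, above the complex of the two partners.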